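The bond to be made in `CC(C)[C:4]([C-:5](C(F)(F)F)[N+:8](C)=[CH2:9])=[O:3]>>CC(C)[C:4]1=[C:5](C(F)(F)F)[N:8](C)[CH2:9][O:3]1` is C9-O3, between the methylene carbon and the carbonyl oxygen. As drawn, from left to right, this step is a ring closure of an acyl azomethine ylide to a 4-oxazoline. Nothing has to be broken outright: C4-O3 drops to a single bond, C5-C4 rises to a double bond, and N8-C9 drops to a single bond. In the reactant, C5 carries the formal negative charge and N8, bonded to it, the formal positive charge. C5 also bears a trifluoromethyl group and is bonded to C4, the carbonyl carbon, which bears an isopropyl group. N8 bears a methyl group, and C9 is a methylene end with two hydrogens. The new bond closes a five-membered ring of O3, C4, C5, N8 and C9. The drawn product is neutral, and N8 in it is bonded to C5, C9 and the methyl carbon. Every barrier here is an electronic energy at B3LYP-D3(BJ)/def2-SVP; every structure stays as optimised in the gas phase; a solvent model changes the energy alone; as its zero a barrier has the reactant at its lowest located minimum. For this step the calculation gives a barrier of 3.4 kcal/mol in the gas phase and of 4.4 kcal/mol in a conductor-like polarizable continuum model of acetonitrile, and the shift is +1.0 kcal/mol. In the class as counted, 43 steps, the same change of medium shifts the barrier by +1.2 kcal/mol in the median, and by +0.4 kcal/mol to +2.0 kcal/mol in eight of ten; this step is one of the counted; it lies within that span. As for a further step of this class, the class's rule gives that step's barrier in the conductor-like model of acetonitrile as the one in the gas phase plus 1.2 kcal/mol, plus or minus 0.8 kcal/mol (so far does the span reach from its median); that margin is on the change of medium alone; the margin of this class is larger than half of its median shift (0.8 kcal/mol against 1.2 kcal/mol): in eight of ten counted steps the barrier shifts the same way, by +0.4 kcal/mol at one end and +2.0 kcal/mol at the other. On the present step 3.4 kcal/mol plus 1.2 kcal/mol comes out at 4.6 kcal/mol, while the conductor-like model of acetonitrile gives 4.4 kcal/mol, and that leaves 0.2 kcal/mol, inside the margin; the barrier in the gas phase, left as it is, lies 1.0 kcal/mol from the value computed in the conductor-like model of acetonitrile.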